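`CCOC(=O)C[C@:5](C)([CH3:7])[Se@:4](C)=[O:9]`

Reading the structures as drawn is the place to begin. The carbon C5 carries Se4, a methylene group that leads on to the ethyl ester, a methyl group, and a second methyl group whose carbon is labelled C7. One of the hydrogens on C7 is H7. The selenium atom Se4 carries, besides C5, a methyl group of its own and the oxygen O9, drawn with a double bond. The reaction as drawn is `CCOC(=O)C[C@:5](C)([CH3:7])[Se@:4](C)=[O:9]>>CCOC(=O)C[C:5](C)=[CH2:7].C[Se:4][OH:9]`. The step drawn here, read from left to right, is a selenoxide syn elimination.

On the right-hand side, the ester chain ends in C5 and C7, joined by a double bond, in `[CH2:7]=[C:5](C)CC(=O)OCC`. Se4 stands in `C[Se:4][OH:9]`, joined to its methyl group and to O9, which now holds the former H7. Reading across the arrow, H7-O9 forms, H7-C7 breaks and C5-Se4 breaks, C7-C5 rises to a double bond, and Se4-O9 drops to a single bond. One new bond appears and two are lost among the five atoms Se4, O9, H7, C7 and C5. The ester group takes no part in the bonds that change as drawn: it is joined to C5 through the methylene group and appears unchanged on the right. The methyl group on Se4 and the other methyl group on C5 likewise appear unchanged. What the drawing leaves open is the course of these changes along the path, and the height of that path.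

The setting, unless another is named: electronic energy, B3LYP-D3(BJ)/def2-SVP, the gas phase, with a barrier measured from the minimum at the reactant end of the path. Bond orders are Wiberg bond orders in the IAO basis and charges are IAO charges.

Where does the transition state lie? The transition state comes at 55% of the stretch of the path in which the bonds change. The atoms to watch there are H7, C7, O9, C5 and Se4: at 55% of the stretch of the path in which the bonds change, the electronic energy at B3LYP-D3(BJ)/def2-SVP in the gas phase is 15.6 kcal/mol above the minimum at the reactant end of the path, with H7-O9 at 1.32 Å (bond order 0.38), H7-C7 at 1.30 Å (0.52), C5-Se4 at 2.57 Å (0.39).

How high does the path climb? The climb comes out as a 15.6 kcal/mol barrier in electronic energy above the minimum at the reactant end of the path at B3LYP-D3(BJ)/def2-SVP in the gas phase. Beside it stands a 24.0 kcal/mol barrier in electronic energy above the minimum at the reactant end of the path at ωB97M-V/def2-TZVP//B3LYP-D3(BJ)/def2-SVP in the gas phase.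

How far have the bond changes come at the transition state? Judged by how far the bond changes have come at the transition state, 47% on average (under 40% early, over 60% late), the transition state is central; the per cent of the stretch says where it lies on the way, which is another measure.

Do the two bonds at H7 change together or one after the other? Along the path H7-C7 and H7-O9 change together. At the transition state, H7-C7 and H7-O9 are about equally far along.

And where does C5-Se4 stand beside H7-C7 at the transition state? At the transition state, C5-Se4 and H7-C7 are about equally far along. The path has a single stage.

The labels to follow are then again H7-O9, H7-C7 and C5-Se4: at 99% of the stretch of the path in which the bonds change, the electronic energy at B3LYP-D3(BJ)/def2-SVP in the gas phase is 0.4 kcal/mol below the minimum at the reactant end of the path, with H7-O9 at 0.99 Å (bond order 0.79), H7-C7 at 1.92 Å (0.07), C5-Se4 at 2.89 Å (0.07). At 99% of that stretch the path is not yet at its end: the energy there lies 6.1 kcal/mol above the minimum at the product end of the path. The step carries a -6.5 kcal/mol reaction energy in electronic energy between the minima at the two ends of the path at B3LYP-D3(BJ)/def2-SVP in the gas phase.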